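What do the drawn structures alone say? In `C1CC1[N+:5](=[CH2:6])[O-:1]` the nitrogen N5 carries a cyclopropyl ring, a formal positive charge and the negatively charged oxygen O1, and it is doubly bonded to the unsubstituted methylene carbon C6. In `O=C1OC[CH:4]=[CH:2]1` the double bond C2-C4 lies inside a five-membered lactone: C2 is bonded to the carbonyl carbon, C4 to the ring methylene that bears the ring oxygen. To reach `O=C1OC[C@@H:4]2[O:1][N:5](C3CC3)[CH2:6][C@H:2]12`, C6-C2 forms and O1-C4 forms. C6-N5 drops to a single bond, and C2-C4 drops to a single bond. The reacting atoms make a ring of five atoms at the transition state, and the approach is exo.

How high should the climb be? The forecaster reasoned that the carbonyl group would make the alkene a willing partner for the dipole. It thought that the alkyl group on nitrogen would help only mildly, and it expected a middling barrier. For the reaction energy the forecaster argued that trading two pi bonds for two sigma bonds should release a good deal of energy, and it expected the loss of delocalisation in the dipole and the fused rings of the product to take some of that back.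

Before any number, the convention has to be fixed: unless something else is named, an energy here is an electronic energy at ωB97M-V/def2-TZVP on geometries from B3LYP-D3(BJ)/def2-SVP in the gas phase, and a barrier is counted from the separated molecules. The saddle point then has a barrier in electronic energy above the separated molecules at ωB97M-V/def2-TZVP//B3LYP-D3(BJ)/def2-SVP in the gas phase that comes to 10.1 kcal/mol. The blind forecast of 15.0 kcal/mol for the barrier in electronic energy above the separated molecules at ωB97M-V/def2-TZVP//B3LYP-D3(BJ)/def2-SVP in the gas phase lies 4.9 kcal/mol over the calculated value. On the energy of the whole step, the blind forecast of -30.0 kcal/mol for the reaction energy in electronic energy between the separate, relaxed molecules of the two sides at ωB97M-V/def2-TZVP//B3LYP-D3(BJ)/def2-SVP in the gas phase lies 4.9 kcal/mol over the calculated value.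

Which barrier is meant, though? With the vibrations counted in, going from electronic energy to electronic energy with zero-point energy at B3LYP-D3(BJ)/def2-SVP in the gas phase raises the barrier, counted from the separated molecules, by 1.7 kcal/mol. For the next kind, going from electronic energy to enthalpy at B3LYP-D3(BJ)/def2-SVP in the gas phase raises the barrier, counted from the separated molecules, by 1.2 kcal/mol. The step after that is another matter: going from electronic energy to free energy (harmonic, 1 atm) at B3LYP-D3(BJ)/def2-SVP in the gas phase raises the barrier, counted from the separated molecules, by 14.3 kcal/mol.

How are the soft vibrations handled? In the treatment after Grimme each vibration's entropy lies between that of a harmonic oscillator and that of a free rotor, closer to the rotor the softer the vibration, while zero-point energy and enthalpy stay harmonic. With it, going from electronic energy to free energy (low modes after Grimme, 1 atm) at B3LYP-D3(BJ)/def2-SVP in the gas phase raises the barrier, counted from the separated molecules, by 15.0 kcal/mol.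

Does the choice of level matter on fixed geometries? Side by side, on the geometries optimised at B3LYP-D3(BJ)/def2-SVP, the saddle point's and those of the minima on both sides, the barrier in electronic energy above the separated molecules in the gas phase comes to 6.3 kcal/mol at B3LYP-D3(BJ)/def2-SVP, 10.5 kcal/mol at B3LYP-D3(BJ)/def2-TZVP, 9.0 kcal/mol at M06-2X/6-311+G(d,p), 8.4 kcal/mol at PBE0-D3(BJ)/def2-TZVP and 10.1 kcal/mol at ωB97M-V/def2-TZVP.

With both the rotor treatment and the other standard state, the calculation arrives at a barrier in free energy (low modes after Grimme, 1 M) above the separated molecules at ωB97M-V/def2-TZVP//B3LYP-D3(BJ)/def2-SVP in the gas phase that comes to 23.2 kcal/mol.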